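Start with what is drawn. In `C[CH:8]=[C:6]=O` a methyl group sits on C8, and C8 is double-bonded to C6, which also carries a doubly bonded oxygen. In `[O:7]=[CH:9]c1cccc([N+](=O)[O-])c1` the aldehyde carbon C9 holds one hydrogen, is double-bonded to O7 and stands on a benzene ring. A nitro group sits on that ring, with one ring carbon between the carbon that holds it and the carbon that holds C9.

What has to happen when you bring these two together? Two bonds form, C8-C9 and C6-O7. C8-C6 drops to a single bond, and C9-O7 drops to a single bond. The product is a lactone with a four-membered ring.

Where, then, is the fork? The bonds are shared by both paths, and each path goes by the name of its product. The trans lactone path leads to `C[C@H:8]1[C:6](=O)[O:7][C@@H:9]1c1cccc([N+](=O)[O-])c1`, and the cis lactone path leads to `C[C@H:8]1[C:6](=O)[O:7][C@H:9]1c1cccc([N+](=O)[O-])c1`. Compare the two drawings and you see that they differ in the configuration at C9 alone.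

What would you expect from these structures? One would expect the difference to arise in how the groups arrange themselves around the forming C8-C9 bond. The forecaster reasoned that the aryl ring would lie over the ketene unit on the way to the cis lactone. It reasoned that this approach would allow a stabilising contact between that ring and the ketene end. The forecaster thought that the trans approach would press the aryl ring toward the ketene oxygen and give up that contact. The forecaster judged that the methyl group would be too small to impose a serious penalty on the cis arrangement. The forecaster expected that the cis lactone path would have the lower barrier.

Unless something else is named, an energy here is an electronic energy at ωB97M-V/def2-TZVP on geometries from B3LYP-D3(BJ)/def2-SVP in the gas phase, and a barrier is counted from the separated molecules. The blind forecast that the cis lactone path would have the lower barrier does not hold: the barrier in electronic energy above the separated molecules at ωB97M-V/def2-TZVP//B3LYP-D3(BJ)/def2-SVP in the gas phase on the cis lactone path, 23.9 kcal/mol, and that on the trans lactone path, 23.0 kcal/mol, are about the same.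

What do the two transition states look like? Take the trans lactone path. Its saddle point shows lengths of 2.55 Å for C8-C9 and 1.64 Å for C6-O7 at the transition state of the trans lactone path. How far have those bonds come? The bond orders are of Wiberg's kind, in the IAO basis, at B3LYP-D3(BJ)/def2-SVP. C8-C9 has covered 26% of the way to its product bond order at the transition state of the trans lactone path, and C6-O7 has covered 54% of the way to its product bond order. Set the two bonds side by side and you find that at the transition state of the trans lactone path, C8-C9 is less advanced than C6-O7. Where does that put the saddle point on the way to the product? The transition state of the trans lactone path is central.

Now turn to the cis lactone path. Its optimised structure has lengths of 2.45 Å for C8-C9 and 1.71 Å for C6-O7 at the transition state of the cis lactone path. C8-C9 has covered 26% of the way to its product bond order, and C6-O7 has covered 48% of the way to its product bond order. At the transition state of the cis lactone path, C6-O7 is further along than C8-C9, and the transition state of the cis lactone path is early.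

How do the two barriers compare, then? The barrier in electronic energy above the separated molecules at ωB97M-V/def2-TZVP//B3LYP-D3(BJ)/def2-SVP in the gas phase of the trans lactone path and that of the cis lactone path lie 0.9 kcal/mol apart, which counts as about the same. The trans lactone path and the cis lactone path lie too close to name a winner.

What sets the two saddle points apart? Begin with the distances. C8-C9 at the transition state of the cis lactone path, 2.45 Å, is shorter than that bond at the transition state of the trans lactone path, 2.55 Å, and C6-O7 at the transition state of the cis lactone path, 1.71 Å, is longer than that bond at the transition state of the trans lactone path, 1.64 Å. Next, look at the bond orders. On the new carbon-carbon bond, the share of its change in bond order that C8-C9 has made at the transition state of the cis lactone path, 26%, and that at the transition state of the trans lactone path, 26%, are about the same. On the new carbon-oxygen bond, the share of its change in bond order that C6-O7 has made at the transition state of the trans lactone path, 54%, is larger than that at the transition state of the cis lactone path, 48%.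

How do the two products compare with the starting molecules? The reaction energy in electronic energy between the separate, relaxed molecules of the two sides at ωB97M-V/def2-TZVP//B3LYP-D3(BJ)/def2-SVP in the gas phase on the cis lactone path, -32.4 kcal/mol, and that on the trans lactone path, -32.2 kcal/mol, are about the same.

And what about the level used for the geometries? The barrier in electronic energy above the separated molecules at B3LYP-D3(BJ)/def2-SVP in the gas phase on the trans lactone path, 16.3 kcal/mol, is lower than that on the cis lactone path, 18.3 kcal/mol.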